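Exam question: what stands on each side of `C[SiH:6](C)[O:3]/[CH:5]=[CH:2]\[CH:7]=[N:8]\CC#N>>C[SiH:6](C)[N:8](CC#N)/[CH:7]=[CH:2]\[CH:5]=[O:3]`, and which bonds differ between the two sides?

Answer: Si6 bears two methyl groups and one hydrogen and is bonded to O3, while N8, the imine nitrogen, bears a cyanomethyl group through its methylene carbon. As drawn, from left to right, this step is a 1,5-shift of a silyl group from oxygen to nitrogen. The reactant is a silyl enol ether with an imine at the end of its chain: O3 stands on C5, C5 is joined to C2 by a double bond, C2 is joined to C7 by a single bond, and C7 is joined to N8 by a double bond. The product is a silylated enamine that ends in an aldehyde group: Si6 stands on N8, and O3 is the carbonyl oxygen on C5. One molecule stands on each side, and the two molecules are isomers of each other. One bond is new on the product side, N8-Si6, and one is gone, O3-Si6. In the chain between the two heteroatoms, C5-O3 rises to a double bond and C7-C2 rises to a double bond. C2-C5 drops to a single bond, and N8-C7 drops to a single bond.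

The class is one in which one molecule becomes another; each reaction energy is the difference between the reactant and the product, each at its lowest located minimum: what the product side has, less what the reactant side has; the level is B3LYP-D3(BJ)/def2-SVP in the gas phase, for geometries and harmonic frequencies too; each species counts as an ideal gas at 1 atm, 298.15 K. The correction of this step is +1.5 kcal/mol: its reaction energy is 0.1 kcal/mol in electronic energy and 1.6 kcal/mol in free energy. The entropy term alone comes to +1.0 kcal/mol: as many molecules leave as entered, and what changes is mostly vibration; the remaining +0.5 kcal/mol of the correction comes from zero-point energy and thermal enthalpy. Whatever the class, over 14,077 computed steps in which one molecule becomes another, the largest with 26 non-hydrogen atoms, the correction has a median of 0.0 kcal/mol, and four in five lie between -1.7 kcal/mol and +2.8 kcal/mol; without a class to go by, the estimate is the electronic reaction energy itself, give or take 2.8 kcal/mol. Within the class, over 66 counted steps, the correction has its median at +1.4 kcal/mol; +0.3 kcal/mol to +2.5 kcal/mol holds four of five; this step's own correction lies inside that range. On a further step of the class the estimate of the reaction energy in free energy is its electronic reaction energy plus 1.4 kcal/mol, give or take 1.1 kcal/mol, that range's farthest reach from its median; the two margins come from how far the corrections scatter; the error of the level itself is in neither. This step by the coarser rule: 0.1 kcal/mol unchanged, against 1.6 kcal/mol from the calculation, a gap of 1.5 kcal/mol, inside that rule's margin of 2.8 kcal/mol. By the class's median, 0.1 kcal/mol plus 1.4 kcal/mol, the estimate for this step is 1.5 kcal/mol: a gap of 0.1 kcal/mol to the computed 1.6 kcal/mol, inside the class's margin of 1.1 kcal/mol; on this step the class's rule is the closer of the two.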